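How high is the barrier for `O=[c:2]1[o:8][n:9][c:7](-[c:4]2cccc(F)c2)[o:5]1>>O=[C:2]=[O:8].Fc1ccc[c:4]([N:9]=[C:7]=[O:5])c1`, and what does its transition state look like?

The forecaster's first thought on seeing the five-membered ring was that its weak nitrogen-oxygen bond would be the natural trigger. The step drawn here, read from left to right, is a loss of carbon dioxide from a dioxazolone to an isocyanate (the Lossen type).

Before we go on, read the drawing atom by atom. The ring runs C2, O8, N9, C7, O5 and back to C2. C2 carries the carbonyl oxygen outside the ring. C7 carries the aryl group through C4, and the fluorine stands meta to C4 on that aryl ring. On the product side, C2 and O8 have left as carbon dioxide, and N9 sits on C4 with C7 and O5 as the isocyanate group. So C4-N9 forms, while C4-C7, N9-O8 and C2-O5 break. The aryl group has to move from carbon to nitrogen while the ring comes apart.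

Now follow the expectations that came from this. The forecaster expected the aryl group to have only begun to lean toward nitrogen at the transition state, so C4-C7 should be only slightly stretched. The forecaster reasoned that the release of carbon dioxide would drive the ring open, so C2-O5 should be substantially elongated. The forecaster concluded that the transition state would be early, since the leaving fragment should have moved the most and C4-N9 should be barely formed. For the energy, the forecaster assumed that this ring would survive room temperature and break down under moderate heating, and it inferred its barrier from that.

Keep those expectations in mind and let us go through the calculation, one bond at a time. The aryl link starts from C4-C7 measuring 1.46 Å at the reactant end of the path, and the path carries it to C4-C7 measuring 1.53 Å at the transition state. The forecast of 1.55 Å for C4-C7 is 0.02 Å longer than the calculated value and counts as a hit.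

The ring bond to the departing carbon comes next, with C2-O5 measuring 1.38 Å at the reactant end of the path and then C2-O5 measuring 2.16 Å at the transition state. The forecast of 1.90 Å for C2-O5 is 0.26 Å shorter than the calculated value.

The nitrogen-oxygen bond shows N9-O8 measuring 1.40 Å at the reactant end of the path and then N9-O8 measuring 1.93 Å at the transition state. The new bond to nitrogen stands at C4-N9 measuring 2.15 Å.

Lengths alone are hard to compare between bonds of different kinds, so let us ask how far each bond has come. Bond orders are Wiberg bond orders in the IAO basis and charges are IAO charges, at B3LYP-D3(BJ)/def2-SVP. The computed structure has a C4-C7 bond order of 0.85 at the transition state and a C4-N9 bond order of 0.16. Beside these stand an N9-O8 bond order of 0.35 and a C2-O5 bond order of 0.19. In the product drawing, C7-O5 and O8-C2 are double bonds. The calculation has a C7-O5 bond order of 1.51 at the transition state and an O8-C2 bond order of 1.68.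

Now put those bond orders on a common scale. C4-C7 has made 20% of its change in bond order, and C4-N9 has made 14% of its change in bond order. N9-O8 has made 65% of its change in bond order, and C2-O5 has made 81% of its change in bond order. The four forming and breaking bonds have made 45% of their change in bond order on average. The blind forecast that the transition state would be early does not hold: the transition state is central. The path has a single stage.

You can also look at the motion that carries the molecule across the top. The mode in question has a single imaginary frequency of 401i cm-1. Here is how its stretching divides. N9-O8 makes up 43% of the stretching of the four forming and breaking bonds in the imaginary mode, and C2-O5 makes up 36% of the stretching of the four forming and breaking bonds in the imaginary mode. C4-N9 makes up 19% of the stretching of the four forming and breaking bonds in the imaginary mode, and C4-C7 makes up 1% of the stretching of the four forming and breaking bonds in the imaginary mode.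

That leaves the energy, which was the opening part of your question. The level is ωB97M-V/def2-TZVP//B3LYP-D3(BJ)/def2-SVP in the gas phase and the energies are given in electronic energy, unless something else is named; a barrier is counted from the minimum at the reactant end of the path. The step carries a -41.3 kcal/mol reaction energy in electronic energy between the minima at the two ends of the path at ωB97M-V/def2-TZVP//B3LYP-D3(BJ)/def2-SVP in the gas phase. The climb comes out as a barrier of 45.1 kcal/mol in electronic energy above the minimum at the reactant end of the path at ωB97M-V/def2-TZVP//B3LYP-D3(BJ)/def2-SVP in the gas phase. The blind forecast of 31.0 kcal/mol for the barrier in electronic energy above the minimum at the reactant end of the path at ωB97M-V/def2-TZVP//B3LYP-D3(BJ)/def2-SVP in the gas phase lies 14.1 kcal/mol under the calculated value.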